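Question: trace this reaction from its reactant end to its product end, and state where its transition state lies and how high it stands.

At the reactant end there are two separate molecules, `[S-][N+]#Cc1ccccc1` and `C/C=C/C=O`, and no bond joins them. The reaction as drawn, with the reacting atoms labelled, is `c1ccc([C:2]#[N+:4][S-:9])cc1.C/[CH:5]=[CH:1]/C=O>>C[C@@H:5]1[S:9][N:4]=[C:2](c2ccccc2)[C@H:1]1C=O`. As drawn, from left to right, this step is a 1,3-dipolar cycloaddition of a nitrile sulfide to an alkene.

In the first molecule a phenyl ring is attached to C2, C2 is joined by a triple bond to N4, and N4 carries S9. The drawing puts a positive formal charge on N4 and a negative formal charge on S9. In the second molecule C1 and C5 are joined by a double bond; C5 bears a methyl group and C1 bears an aldehyde group.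

The product as drawn holds a five-membered ring. Its members, going round, are S9, N4, C2, C1 and C5. The methyl group stays on C5, the aldehyde group on C1 and the phenyl ring on C2. In the product no atom carries a formal charge.

Two bonds form: C2-C1 and S9-C5. C1-C5 drops to a single bond. C2-N4 is drawn triple on the left and double on the right.

Along the path the atoms to look at are C2 and C1, and S9 and C5, the two pairs that end up bonded. The bond orders are of Wiberg's kind, in the IAO basis and the charges are IAO charges. The level is B3LYP-D3(BJ)/def2-SVP in the gas phase, the energies are given in electronic energy and a barrier is counted from the complex of the two partners, unless something else is named.

How far apart do these pairs stand, and what is the energy, near the start of the stretch in which the bonds change? In the calculation, the point at 2% of the stretch of the path in which the bonds change has an electronic energy at B3LYP-D3(BJ)/def2-SVP in the gas phase of 5.4 kcal/mol above the complex of the two partners, with 2.76 Å for C2-C1 (bond order 0.03), 2.92 Å for S9-C5 (0.09).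

Where does the transition state lie? The transition state lies at 45% of the stretch of the path in which the bonds change.

How high does it stand? The climb comes out as a barrier of 12.5 kcal/mol above the complex of the two partners, in electronic energy at B3LYP-D3(BJ)/def2-SVP in the gas phase. A second level of theory gives a barrier of 14.5 kcal/mol above the complex of the two partners, in electronic energy at ωB97M-V/def2-TZVP//B3LYP-D3(BJ)/def2-SVP in the gas phase.

Is the transition state early or late? Early or late is judged here by the bond orders: on average the two forming bonds have come 32% of their way at the transition state (early under 40%, late over 60%), which makes it early; the place on the way, in per cent of the stretch, is a second measure.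

The transition state has the s-trans shape, with the oxygen of the carbonyl group on C1 on the side of its bond to C1 away from the double bond C1-C5. The calculation finds that the path has a single stage.

What distances and what energy belong to C2-C1 and S9-C5 towards the close of the stretch? The point at 98% of the stretch of the path in which the bonds change has an electronic energy at B3LYP-D3(BJ)/def2-SVP in the gas phase of 18.4 kcal/mol below the complex of the two partners, with 1.63 Å for C2-C1 (bond order 0.91), 2.05 Å for S9-C5 (0.87).

The path goes on beyond the point at 98% of that stretch: the energy there is still 9.0 kcal/mol above the minimum at the product end of the path. The step has a reaction energy of -27.4 kcal/mol between the minima at the two ends of the path, in electronic energy at B3LYP-D3(BJ)/def2-SVP in the gas phase. For steps of this kind the more reliable ωB97M-V/def2-TZVP puts the reaction energy about 10 kcal/mol lower than B3LYP-D3(BJ)/def2-SVP does, which would make it about -37 kcal/mol for this step.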